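`C[C:9](/[C:2](N)=[CH:8]/N)=[C:5](/C)N`

A: Four atoms make up the ring in which the bonds change: C8, C2, C9 and C5. In `C/[C:5](N)=[C:9](C)\[C:2](N)=[CH:8]\N` C8 carries an amino group, in `C/C=C(N)/C(C)=C(\C)N` a methyl group, and the two differ in nothing else.

B: Where does that group stand relative to the bonds that change?

A: On C8 itself, an atom that gains a bond. C5-C8 forms and closes the ring. C2-C8 drops to a single bond, C2-C9 rises to a double bond, and C9-C5 drops to a single bond.

B: So the varied group stands right on the new bond. What happens to the barrier when methyl gives way to amino? Does the new bond respond at the transition state? Is the end of the step touched as well?

A: Take the barrier. For the energies, barriers are counted from the minimum at the reactant end of the path; unless something else is named they are given in electronic energy, in the gas phase, at ωB97M-V/def2-TZVP//B3LYP-D3(BJ)/def2-SVP. In the calculation, from the methyl member to the amino member the barrier in electronic energy above the minimum at the reactant end of the path at ωB97M-V/def2-TZVP//B3LYP-D3(BJ)/def2-SVP in the gas phase goes down by 3.6 kcal/mol, from 34.1 kcal/mol to 30.5 kcal/mol.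

B: Now each transition state. The group sits on C8. The bond to ask about next is C5-C8. How long is it in each member?

A: In the optimised structures, C5-C8 at the transition state of the amino member, 2.17 Å, is shorter than that bond at the transition state of the methyl member, 2.21 Å.

B: And how far along the path does each saddle point stand?

A: Here bond orders are Wiberg bond orders in the IAO basis, at B3LYP-D3(BJ)/def2-SVP, and the transition state is central in both members.

B: Where does the step end?

A: At the ring products `CC1=C(N)C(N)C1(C)N` and `CC1=C(N)C(C)C1(C)N`. For these two end points, the reaction energy in electronic energy between the minima at the two ends of the path at ωB97M-V/def2-TZVP//B3LYP-D3(BJ)/def2-SVP in the gas phase for the methyl member, 5.2 kcal/mol, and that for the amino member, 5.9 kcal/mol, are about the same.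

B: What do the barriers come to with the method that produced the geometries?

A: The amino member has a barrier of 28.6 kcal/mol in electronic energy above the minimum at the reactant end of the path at B3LYP-D3(BJ)/def2-SVP in the gas phase for the amino member. The methyl member has a barrier of 31.5 kcal/mol in electronic energy above the minimum at the reactant end of the path at B3LYP-D3(BJ)/def2-SVP in the gas phase for the methyl member.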